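Let us start with what the forecaster could see: the structures, the bonds that change, the level and the medium, and no number of the calculation at all. We put the same drawing on the board: `FC(F)C[C:2](CC(F)F)=[O+:1][O-:5]>>FC(F)C[C:2]1(CC(F)F)[O:5][O:1]1`. The step drawn here, read from left to right, is a closure of a carbonyl oxide to a dioxirane.

We read the left side together. One carbon, C2, carries two identical side chains, each a methylene followed by a carbon with two fluorines. C2 is drawn double to O1, O1 carries a formal positive charge, and O1 is joined to O5, which carries a formal negative charge. The right side has no formal charges, and it holds a three-membered ring of one carbon and two oxygens. Reading across, C2-O5 is the new bond, and C2-O1 drops to a single bond.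

Now we follow the forecaster's reasoning from that drawing. The forecaster pictured the terminal oxygen swinging in by a pinching of the angle at O1. It reasoned that the carbon would twist out of planarity during that motion. The forecaster argued that the conjugation of the open reactant would be lost on the way. It thought that biradical-like character would appear as the terminal oxygen rotated. The forecaster judged the pull of the fluorines to be moderate, and it reasoned that the intervening methylene would attenuate that pull. It expected that pull to make the central carbon a somewhat better acceptor for the incoming oxygen. The forecaster expected a barrier close to that of a simple dialkyl carbonyl oxide. For the forming bond, the forecaster reasoned that the saddle point should sit near the middle of the span between the open separation and the product bond. It argued that the ring would have to be nearly formed before the electronic reorganization paid off. The forecaster concluded that the transition state would be central.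

Now we turn to the calculation. The saddle point on this path carries a single imaginary frequency of 452i cm-1, and along the path the bonds change in one stage. We need a common footing before any energy goes on the board. The level is ωB97M-V/def2-TZVP//B3LYP-D3(BJ)/def2-SVP in the gas phase and the energies are given in electronic energy, unless something else is named; a barrier is counted from the minimum at the reactant end of the path.

What does a surrounding medium do to the climb? Going from the gas phase to the SMD (solvation model based on density) continuum model of acetonitrile at B3LYP-D3(BJ)/def2-SVP, in electronic energy, moves the barrier, counted from the reactant at its lowest located minimum, by 0.0 kcal/mol, which counts as about the same. For the other medium we have on the board, going from the gas phase to the SMD (solvation model based on density) continuum model of toluene at B3LYP-D3(BJ)/def2-SVP, in electronic energy, moves the barrier, counted from the reactant at its lowest located minimum, by 0.1 kcal/mol, which counts as about the same.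

How high is the climb itself across the functionals? The barrier in electronic energy above the minimum at the reactant end of the path in the gas phase, always with the saddle point and the minima on both sides as optimised at B3LYP-D3(BJ)/def2-SVP, comes to 21.4 kcal/mol at B3LYP-D3(BJ)/def2-SVP, 20.5 kcal/mol at B3LYP-D3(BJ)/def2-TZVP, 21.7 kcal/mol at M06-2X/def2-TZVP, 22.7 kcal/mol at PBE0-D3(BJ)/def2-SVP and 19.1 kcal/mol at ωB97M-V/def2-TZVP. The blind forecast of 18.0 kcal/mol for the barrier in electronic energy above the minimum at the reactant end of the path at ωB97M-V/def2-TZVP//B3LYP-D3(BJ)/def2-SVP in the gas phase came out 1.1 kcal/mol too low, which counts as a hit.

Past the saddle point, the path ends in the ring, with a reaction energy of -24.3 kcal/mol in electronic energy between the minima at the two ends of the path at ωB97M-V/def2-TZVP//B3LYP-D3(BJ)/def2-SVP in the gas phase.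

We stay with that ring for a moment and look at its new bond. The optimised structure has C2-O5 measuring 1.40 Å at the product end of the path. Back at the transition state, we find C2-O5 measuring 2.00 Å at the transition state. The forecast of 1.90 Å for C2-O5 came out 0.10 Å too short, which counts as a hit.

How far have the bonds come at that point? We need a scale for the question. Charges are IAO charges and bond orders are Wiberg bond orders in the IAO basis, at B3LYP-D3(BJ)/def2-SVP. The saddle point shows a C2-O5 bond order of 0.37 at the transition state and a C2-O1 bond order of 1.34.

We then take the two atoms at the ends of the new bond, one at a time. The carbon goes from a charge of 0.31 e on C2 at the reactant end of the path to a charge of 0.43 e on C2 at the transition state. The terminal oxygen goes from a charge of -0.45 e on O5 at the reactant end of the path to a charge of -0.43 e on O5 at the transition state.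

One more line goes on the board, for the new bond's progress along the path. C2-O5 has made 11% of its change in bond order. The blind forecast that the transition state would be central does not hold: the transition state is early.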